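In the bicyclic starting material `C[C@]1(C=O)C[C@H:8]2[CH:5]=[CH:6][C@@H:1]1[C:7](=O)[O:3]2`, the carbonyl carbon C7 sits on C1 and the ring oxygen O3 sits on C8, and each of C1 and C8 also bears one hydrogen. The step as drawn is `C[C@]1(C=O)C[C@H:8]2[CH:5]=[CH:6][C@@H:1]1[C:7](=O)[O:3]2>>O=[C:7]=[O:3].C[C@]1(C=O)C[CH:8]=[CH:5][CH:6]=[CH:1]1`. As drawn, from left to right, this step is a retro-Diels-Alder loss of carbon dioxide from the bicyclic adduct of a 2-pyrone and an alkene.

Three bridges join C1 and C8 in the reactant. One is the C6-C5 double bond, with C6 on C1 and C5 on C8. A second is C7 and O3, where C7 also has a double-bonded oxygen. The third runs through a methylene on C8 and a ring carbon on C1 that bears a methyl group and a formyl group. One product is carbon dioxide, built from C7, O3 and the carbonyl oxygen of C7. The other is a ring of six carbons with two double bonds. Two bonds break, C1-C7 and C8-O3, and no new bond joins atoms that were apart. C1-C6 rises to a double bond, C5-C8 rises to a double bond, and C6-C5 drops to a single bond. O3-C7 rises to a double bond. C1 and C8 carry stereo marks in the reactant, and in the product ring each is a doubly bonded carbon with one hydrogen.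

The energies are electronic, in the gas phase; by reaction energy is meant the difference between the separate, relaxed molecules of the two sides; the geometries come from B3LYP-D3(BJ)/def2-SVP and stay the same at both levels. For this step the calculation gives a reaction energy of -2.9 kcal/mol at B3LYP-D3(BJ)/def2-SVP and of -9.4 kcal/mol at B3LYP-D3(BJ)/def2-TZVP, a shift of -6.5 kcal/mol. Within the class, over 384 counted steps, the same change of level shifts the reaction energy by -6.7 kcal/mol in the median, by -7.5 kcal/mol to -6.2 kcal/mol in eight of ten; this step is among those counted and lies inside that span. Given a further step of the class, take 6.7 kcal/mol off its reaction energy at B3LYP-D3(BJ)/def2-SVP to estimate the one at B3LYP-D3(BJ)/def2-TZVP, with a margin of 0.8 kcal/mol, that span's farthest reach from its median; the margin is on the shift between the two levels alone, not on how accurate either level is. For this step the rule yields -2.9 kcal/mol less 6.7 kcal/mol, that is -9.6 kcal/mol; the calculation at B3LYP-D3(BJ)/def2-TZVP has -9.4 kcal/mol, a gap of 0.2 kcal/mol, inside the margin.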